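Let us start with what is drawn on the board. One partner is `[CH2:4]=[CH:6][C:5](=[O:9])c1ccco1`: a carbonyl group, C5 and O9, with a furyl ring on C5 and a vinyl group, C6 and C4, on its other side. The other partner is `[CH:2]1=[CH:1]OCC1`, a five-membered ring in which the double bond C1-C2 has the ring oxygen directly on C1. Two bonds form, C4-C1 and O9-C2. In the drawn product C6-C5 rises to a double bond, while C4-C6, C5-O9 and C1-C2 each drop to a single bond. The reacting atoms close a ring of six at the transition state, and its shape is endo. The product is `C1=C(c2ccco2)O[C@H]2CCO[C@H]2C1`.

What would one say before seeing any energy? The forecaster reasoned that the carbonyl group makes the four-atom partner a good electron acceptor, and that the ring oxygen makes the other double bond a good donor. It reasoned that this pairing should keep the barrier below that of an all-carbon cycloaddition of like partners. The forecaster thought that the absence of any stronger activating group should still leave a real climb. For the reaction energy, the forecaster argued that two pi bonds are traded for two sigma bonds, and that some conjugation would be given up while other conjugation would be won. It expected a clear release of energy.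

Now we need a convention: unless something else is named, an energy here is an electronic energy at ωB97M-V/def2-TZVP on geometries from B3LYP-D3(BJ)/def2-SVP in the gas phase, and a barrier is counted from the separated molecules. For our saddle point the calculation gives a barrier of 25.4 kcal/mol in electronic energy above the separated molecules at ωB97M-V/def2-TZVP//B3LYP-D3(BJ)/def2-SVP in the gas phase. On that height, the blind forecast of 21.0 kcal/mol for the barrier in electronic energy above the separated molecules at ωB97M-V/def2-TZVP//B3LYP-D3(BJ)/def2-SVP in the gas phase was 4.4 kcal/mol too low. Across the whole step we get a reaction energy in electronic energy between the separate, relaxed molecules of the two sides at ωB97M-V/def2-TZVP//B3LYP-D3(BJ)/def2-SVP in the gas phase that comes to -29.6 kcal/mol. The blind forecast of -21.0 kcal/mol for the reaction energy in electronic energy between the separate, relaxed molecules of the two sides at ωB97M-V/def2-TZVP//B3LYP-D3(BJ)/def2-SVP in the gas phase was 8.6 kcal/mol too high.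

From where do we count? The two partners can meet in a complex, and from that zero we find a barrier of 31.1 kcal/mol in electronic energy above the complex of the two partners at ωB97M-V/def2-TZVP//B3LYP-D3(BJ)/def2-SVP in the gas phase. At the level of the geometries themselves, counted from the complex of the two partners the barrier in electronic energy at B3LYP-D3(BJ)/def2-SVP in the gas phase is 7.7 kcal/mol higher than counted from the separated molecules. One caution: in a basis of this size each partner borrows the other's basis functions once the two are close, which lowers the complex and the transition state by a few kcal/mol against the separated molecules (basis-set superposition).

Next we keep the geometries and change the level: the barrier in electronic energy above the separated molecules in the gas phase, always with the saddle point and the minima on both sides as optimised at B3LYP-D3(BJ)/def2-SVP, comes to 18.3 kcal/mol at B3LYP-D3(BJ)/def2-SVP, 24.7 kcal/mol at M06-2X/def2-TZVP, 22.8 kcal/mol at ωB97X-D/def2-SVP and 25.4 kcal/mol at ωB97M-V/def2-TZVP. As shifts, set against B3LYP-D3(BJ)/def2-SVP, ωB97X-D/def2-SVP//B3LYP-D3(BJ)/def2-SVP raises the barrier, counted from the separated molecules, by 4.5 kcal/mol, both in electronic energy in the gas phase. Likewise, set against B3LYP-D3(BJ)/def2-SVP, M06-2X/def2-TZVP//B3LYP-D3(BJ)/def2-SVP raises the barrier, counted from the separated molecules, by 6.4 kcal/mol, both in electronic energy in the gas phase.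

The medium comes at the end. For acetonitrile, going from the gas phase to a conductor-like polarizable continuum model of acetonitrile at B3LYP-D3(BJ)/def2-SVP, in electronic energy, raises the barrier, counted from the separated molecules, by 1.1 kcal/mol, and going from the gas phase to the SMD (solvation model based on density) continuum model of acetonitrile at B3LYP-D3(BJ)/def2-SVP, in electronic energy, moves the barrier, counted from the separated molecules, by 0.6 kcal/mol, which counts as about the same. For toluene, going from the gas phase to a conductor-like polarizable continuum model of toluene at B3LYP-D3(BJ)/def2-SVP, in electronic energy, moves the barrier, counted from the separated molecules, by 0.6 kcal/mol, which counts as about the same, and going from the gas phase to the SMD (solvation model based on density) continuum model of toluene at B3LYP-D3(BJ)/def2-SVP, in electronic energy, moves the barrier, counted from the separated molecules, by 0.9 kcal/mol, which counts as about the same.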